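Nothing in the bonding changes across this step: every atom keeps its partners, and start and end are drawn alike. Every figure you meet here has one origin. The origin of both energies and geometries is OrbMol v2, a neural network potential. Look first at `c1[n:1][c:6]([c:7]2cc(-c3cc4cc[nH]c4cc3)ccc2n1)-[n:2]1[cH:4]cc2[c:3]1[cH:5]ccc2`, molecule A, where the ring nitrogen N2 of an indole is bonded to C6 of a quinazoline. The benzene ring of that quinazoline also carries a second indole, joined through a carbon and well away from the moving part. Now look at `c1ccn[c:9]2c1n[c:13]([S:8][C@@H](C(O)=O)C)[n:10]2-[c:15]1[cH:12]ccc2cccc[c:14]21`, molecule B, where N10 sits in a five-membered ring fused to a pyridine ring and is bonded to C15 of a naphthalene. Each shows a turn about the bond linking two aromatic rings, through the plane. Think of the axis as a spindle: one ring system holds still while the other swings through its plane and out on the far side.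

What is alike at the moving part? In both drawings the axis leaves a nitrogen in a five-membered ring and ends at a carbon in a six-membered aromatic ring with a second ring fused to it. What differs? Check the four atoms beside each axis. Around N2-C6 of molecule A, C4 bears a hydrogen, C3 belongs to a fused ring, N1 is bare and C7 belongs to a fused ring. Next to the axis of molecule B, C13 bears a sulfur substituent, C9 belongs to a fused ring, C14 belongs to a fused ring and C12 bears a hydrogen. In molecule B, S8 leads on to a carbon holding a methyl group and a carboxylic acid group.

Take the first swing. Which atoms meet? At the transition state C3 of molecule A faces N1 and C4 faces C7. The angle between the two ring planes of molecule A reads 3° in the transition structure, against about 40° in the form it leaves and about 40° in the form it reaches. Where C3 of molecule A passes N1, the nearest approach is H5···N1 at 2.23 Å. What does that passage cost? The zero is the first minimum, in gas-phase electronic energy. The computation finds a 7.1 kcal/mol barrier for molecule A. End minus start of molecule A comes to 0.1 kcal/mol, and the two count as level.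

Now take the other drawing. Which atoms meet there? In the flat form of molecule B C13 lines up with C12, and C9 with C14. At the transition state the twist of one ring against the other of molecule B comes to 5°; it is about 75° in the form it leaves and about 80° in the form it reaches. At the transition state, where C13 of molecule B meets C12, S8···H12 is down to 2.16 Å. And the cost of this passage? Here you meet a barrier of 26.8 kcal/mol for molecule B. Each barrier comes from one starting conformer only. The end of molecule B lies at 0.1 kcal/mol against the start, which counts as level.

Set the two side by side. From molecule A to molecule B the barrier goes up by 19.7 kcal/mol. Can you credit that whole gap to the axis? These are different molecules, so a gap in barrier need not come from the axis alone. Keep the limits of the search in view as well. A single transition state was located for each molecule, and more may exist. One last note concerns where the energies come from. The potential imitates ωB97M-V/def2-TZVPD.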